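How high is the barrier in this molecule? We put it on the board: `n1(c([CH2:3][C:1]2([CH2:7]C(=O)O)[CH2:4][CH2:8][CH2:5][CH2:2][CH2:6]2)nc2cc(ccc12)F)Cc1ccc(cc1)Cl`. The motion is a cyclohexane ring leaving its chair. We walk that ring as C1-C6-C2-C5-C8-C4 and return to C1 through the bond C4-C1. OrbMol v2 (a neural network potential) gave the energies and geometries. C1 is the quaternary carbon and carries both side arms. C7 is a methylene ending in a carboxylic acid. C3 is a methylene leading to the carbon between the nitrogens of a benzimidazole, whose benzene ring carries fluorine and whose other nitrogen carries a benzyl group with chlorine at its para position. C2, C4, C5, C6 and C8 are plain methylenes. The start and end are drawn alike, and the drawing leaves the folding open. Where do the arms on C1 stand at the start? What shape does the ring reach? How deep is its pucker along the way? And where does the final form lie?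

The chair is the one in which C7 on C1 is equatorial and C3 on C1 is axial. The path starts from this chair, which need not be the lower one. From the chair the ring passes to a twist-boat. The potential approximates ωB97M-V with def2-TZVPD. The ring's puckering amplitude is 0.56 Å in the chair, 0.58 Å at the top and 0.75 Å in the twist-boat. The scale is gas-phase electronic energy, from the starting form. The climb from the chair costs a barrier of 9.6 kcal/mol. The path started from a single starting conformer. Counted from the start, the final form is 5.6 kcal/mol higher. From the twist-boat we read 4.0 kcal/mol for the reverse step. The step ends short of the other chair, which was left out.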